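`C[N:2]=[N+:5]=[N-:6].C[C:8]([N+](=O)[O-])=[CH2:9]`

What happens to this ring closure when the methyl group on N2 of the azide is swapped for a methoxymethyl group?

Let us take it slowly and start with the drawing. The reaction of the methyl member is `C[N:2]=[N+:5]=[N-:6].C[C:8]([N+](=O)[O-])=[CH2:9]>>C[N:2]1[N:5]=[N:6][CH2:9][C@:8]1(C)[N+](=O)[O-]`. In `C[N:2]=[N+:5]=[N-:6]` a methyl group sits directly on N2, and in `COC[N:2]=[N+:5]=[N-:6]` a methoxymethyl group sits in that same place, with one saturated carbon between its oxygen and N2. N2 is a reacting atom: N2-C8 forms here. The partner is the same in both reactions, `[CH2:9]=[C:8](C)[N+](=O)[O-]`. Its C8 carries a methyl group and the nitro group, and its C9 is a bare methylene end. At the other end of the azide, N6-C9 forms. C8-C9 drops to a single bond. N2-N5 drops to a single bond as well. A ring of five atoms closes, and the group we changed stands on a ring atom next to C8.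

What would one look for from these structures alone? The forecaster reasoned that the oxygen would withdraw electron density through the saturated carbon. That should make the azide a slightly worse nucleophile toward the electron-poor alkene. The effect should be small, since it would have to pass through one saturated carbon to a dipole whose reactive end the forecaster mistakenly took to be the other nitrogen; in fact both ends react, and the nucleophilic end of an azide is the substituted nitrogen, here N2. The forecaster expected the methyl member to have the lower barrier, by a gap small enough to count the two barriers as about the same.

Barriers are counted from the separated molecules; unless something else is named they are given in electronic energy, in the gas phase, at ωB97M-V/def2-TZVP//B3LYP-D3(BJ)/def2-SVP. The blind forecast that the two barriers would come out about the same does not hold: the barrier in electronic energy above the separated molecules at ωB97M-V/def2-TZVP//B3LYP-D3(BJ)/def2-SVP in the gas phase for the methyl member, 16.2 kcal/mol, is lower than that for the methoxymethyl member, 17.9 kcal/mol. On the size of the difference, the blind forecast of 0.5 kcal/mol for the gap between the two barriers in electronic energy above the separated molecules at ωB97M-V/def2-TZVP//B3LYP-D3(BJ)/def2-SVP in the gas phase came out 1.2 kcal/mol too small. In the calculation, the barrier in electronic energy above the separated molecules at ωB97M-V/def2-TZVP//B3LYP-D3(BJ)/def2-SVP in the gas phase of the methoxymethyl member lies 1.7 kcal/mol above that of the methyl member.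

Now look at the two transition states. The methoxymethyl group stands on N2. The bond to ask about is N2-C8, and then N6-C9 at the other end of the azide. To follow each bond, one needs a yardstick: by bond order is meant the Wiberg bond order in the IAO basis, at B3LYP-D3(BJ)/def2-SVP. The two members are about the same in the mean share of their change in bond order that the two forming bonds have made, the share of its change in bond order that N2-C8 has made, the share of its change in bond order that N6-C9 has made and the synchronicity, all at the transition state. The transition state is early in both members.

Then comes the end of the step, the rings `CN1N=NC[C@]1(C)[N+](=O)[O-]` and `COCN1N=NC[C@]1(C)[N+](=O)[O-]`. The reaction energy in electronic energy between the separate, relaxed molecules of the two sides at ωB97M-V/def2-TZVP//B3LYP-D3(BJ)/def2-SVP in the gas phase for the methyl member, -32.9 kcal/mol, and that for the methoxymethyl member, -33.9 kcal/mol, are about the same. Beside the first pair of barriers stands a second one: the barrier in electronic energy above the separated molecules at B3LYP-D3(BJ)/def2-SVP in the gas phase for the methyl member, 10.3 kcal/mol, is lower than that for the methoxymethyl member, 11.8 kcal/mol.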